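`C=[CH:1][C:2](=O)[CH2:4][C:6](=O)CO`

The ring of reacting atoms at the saddle point of this step has four members, C1, C2, C4 and C6, and the reaction as drawn is `C=[CH:1][C:2](=O)[CH2:4][C:6](=O)CO>>C=[CH:1][C:6](=O)CO.O=[C:2]=[CH2:4]`. This step is classed by the bonds that change in it: a carbon-carbon bond forms, two carbon-carbon bonds break and a carbon-carbon single bond becomes a double bond; the other members are steps that start from one molecule, taken from two public data sets and computed anew, that share this pattern. Of a structure only the changing bonds, and which of them have an atom in common, decide on membership; 10 non-hydrogen atoms is the largest member's size.

The reactant is a single open-chain diketone. C2 and C6 are its two carbonyl carbons, each with a double bond to its own oxygen. The methylene carbon C4 stands between them and is bonded to both, with two hydrogens of its own. C1 is the inner carbon of a vinyl group: it bears one hydrogen, has a double bond to the terminal methylene carbon and is bonded to C2. C6 also carries a hydroxymethyl group. Two bonds break in this step, C2-C1 and C4-C6. The new bond is C6-C1, and C4-C2 rises to a double bond. One molecule becomes two. The new C6-C1 bond puts the vinyl group directly on the carbonyl carbon C6, giving a vinyl ketone that bears the hydroxymethyl group. C2 and C4 end up as ketene, where C2 has double bonds to both C4 and its oxygen.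

Measured from the minimum at the reactant end of the path, the two barriers share one level, B3LYP-D3(BJ)/def2-SVP in the gas phase, which also gave geometries and harmonic frequencies; in this class one molecule passes through the saddle point. Zero-point energy is what a molecule's vibrations keep at absolute zero; a barrier takes in its change from starting point to saddle point. For this step the calculation gives 79.0 kcal/mol in electronic energy and 76.5 kcal/mol with zero-point energy: its correction is -2.5 kcal/mol. Over 406 counted steps of the class: a median correction of -2.8 kcal/mol, -3.8 kcal/mol to -2.0 kcal/mol for four in five; this step's correction lies inside that range. With only the electronic barrier of a further step in hand: take off 2.8 kcal/mol, keep 1.0 kcal/mol as margin; at least four of five counted steps lay inside. Here: 76.2 kcal/mol with the median correction, 76.5 kcal/mol by the calculation: 0.3 kcal/mol apart, inside the margin.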